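`c1ccc([CH:3]=[N+:7]=[N-:4])cc1.CS[C:6]#[C:2]C>>CS[C:6]1=[C:2](C)[C@H:3](c2ccccc2)[N:7]=[N:4]1`

`c1ccc([CH:3]=[N+:7]=[N-:4])cc1.C[C:2]#[C:6]CO>>C[C:2]1=[C:6](CO)[N:4]=[N:7][C@H:3]1c1ccccc1`

Taken from left to right as drawn, each of the two reactions is a 1,3-dipolar cycloaddition of a diazo compound to an alkyne.

The methylthio member and the hydroxymethyl member share the diazo compound on the left-hand side: C3 carries a phenyl group and a hydrogen and is double-bonded to N7, which is double-bonded to the terminal N4, with a formal positive charge on N7 and a formal negative charge on N4. Beside it stands an alkyne with the triple bond C2-C6 and a methyl group on C2. The right-hand side of each member is one molecule holding a ring of five atoms: C2, C3, N7, N4 and C6. Two bonds are new in that ring, C3-C2 and N4-C6. C3-N7 drops to a single bond, C2-C6 becomes a double bond, and the formal charges on N7 and N4 are gone. The changed group stands on C6. In the methylthio member it is bound to C6 through sulfur, in the hydroxymethyl member through its methylene carbon. On both sides of each member the group sits directly on C6, an atom whose bonds change; on the right-hand side C6 is the ring carbon bonded to N4.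

The four numbers rest on the structures optimised at B3LYP-D3(BJ)/def2-SVP, on which the harmonic frequencies are computed at the same level; two reaction energies within 1.0 kcal/mol of each other are too close to call; otherwise the more negative one is named as the lower; the level B3LYP-D3(BJ)/def2-SVP and the gas phase are common to the four reaction energies; for both members the reaction energy is taken between the separate, relaxed molecules of the two sides, right-hand side less left-hand side; the conditions behind a free energy are an ideal gas at 1 atm for each molecule, and 298.15 K; both reactions join two molecules into one; the entropy lost with the free motion of two molecules enters only the free energy, with a plus sign. In electronic energy the methylthio member shows a reaction energy of -49.5 kcal/mol, the hydroxymethyl member one of -50.6 kcal/mol, so that the hydroxymethyl member lies 1.1 kcal/mol lower. The methylthio member has a reaction energy of -32.5 kcal/mol in free energy, the hydroxymethyl member one of -32.5 kcal/mol, one and the same value to the tenth: no lower member is named. Subtracting the methylthio member's reaction energy from the hydroxymethyl member's gives the energy of a formal exchange: the hydroxymethyl member's reaction forwards, the methylthio member's backwards. The step from electronic energy to free energy changes the reaction energy of the methylthio member by +17.0 kcal/mol and that of the hydroxymethyl member by +18.1 kcal/mol: the difference goes from -1.1 kcal/mol to 0.0 kcal/mol, a change of 1.1 kcal/mol. Within the class (566 counted pairs from 491 reactions), one reaction energy shifts by 17.7 kcal/mol and a pair's difference by 0.6 kcal/mol (median sizes); in eight pairs out of ten the difference changes by 1.3 kcal/mol at most; a lower member can be named in electronic energy in 448 pairs: in free energy the same member is lower in 392, the other in none, and the call is too close in 56; the pairs counted for the class include this pair. For one more pair from the class, the difference in electronic energy serves as the estimate in free energy, to within 1.3 kcal/mol eight times out of ten; the lower member stays the lower in 392 of 448 pairs that can be ranked; single reaction energies are shifted at least twice as much, 17.7 kcal/mol against 0.6 kcal/mol in the median; the accuracy of the harmonic treatment is not what these counts test. Held against that rule, this pair's difference changes by 1.1 kcal/mol, within the rule's 1.3 kcal/mol; and a ranking is possible in electronic energy (the hydroxymethyl member lower) but not in free energy.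

How often such an estimate holds was counted on some computed cases of the class; for further cases it may hold less often.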